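I start with the groups around the reacting atoms. In `C1CO[B:4]([CH2:9][C:7]#[CH:8])O1`, B4 carries two ring oxygens and the methylene carbon C9. C9 is bonded to C7, and C7 is triple-bonded to the terminal carbon C8, which bears one hydrogen. In `N#Cc1cccc([CH:1]=[O:2])c1`, C1 is the aldehyde carbon. It is double-bonded to O2 and attached to a benzene ring, and a cyano group sits meta to it on that ring.

Now I write the whole step down: `C1CO[B:4]([CH2:9][C:7]#[CH:8])O1.N#Cc1cccc([CH:1]=[O:2])c1>>N#Cc1cccc([C@@H:1]([CH:8]=[C:7]=[CH2:9])[O:2][B:4]2OCCO2)c1`.

I read the changes off the two sides. Two bonds form: C8-C1 and B4-O2. One bond breaks: C9-B4. C7-C9 rises to a double bond. O2-C1 drops to a single bond. In the product, C7 stands between two double bonds, and B4 keeps its two ring oxygens.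

The step drawn here, read from left to right, is a propargylboration of an aldehyde, in which the far end of the triple bond takes the carbonyl carbon over a ring of six.

So I have one saddle point between the two molecules and the product. What is its barrier? How high does it stand above the start? Does that height stay the same when the level of theory changes? And where does the step end?

I fix the terms before I take any energy. For this step, unless the sentence names something else, read every energy as electronic energy at ωB97M-V/def2-TZVP on geometries from B3LYP-D3(BJ)/def2-SVP in the gas phase and every barrier as measured from the separated molecules. On those terms, the climb comes out as an 11.8 kcal/mol barrier at ωB97M-V/def2-TZVP//B3LYP-D3(BJ)/def2-SVP in the gas phase, in electronic energy, above the separated molecules.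

Next I keep the structures as they are and change only the level. On the geometries optimised at B3LYP-D3(BJ)/def2-SVP, the saddle point's and those of the minima on both sides, the barrier in electronic energy above the separated molecules in the gas phase comes to 4.9 kcal/mol at B3LYP-D3(BJ)/def2-SVP, 6.1 kcal/mol at M06-2X/6-31G(d), 6.6 kcal/mol at PBE0-D3(BJ)/def2-TZVP, 14.1 kcal/mol at ωB97X-D/def2-TZVP and 11.8 kcal/mol at ωB97M-V/def2-TZVP.

I now take the level that built the geometries as my reference and compare the others with it, one at a time. From B3LYP-D3(BJ)/def2-SVP to M06-2X/6-31G(d)//B3LYP-D3(BJ)/def2-SVP the barrier, counted from the separated molecules, rises by 1.2 kcal/mol; both barriers are in electronic energy in the gas phase. I move on to the next pair. From B3LYP-D3(BJ)/def2-SVP to PBE0-D3(BJ)/def2-TZVP//B3LYP-D3(BJ)/def2-SVP the barrier, counted from the separated molecules, rises by 1.7 kcal/mol; both barriers are in electronic energy in the gas phase. I take the last pair on the same footing. From B3LYP-D3(BJ)/def2-SVP to ωB97X-D/def2-TZVP//B3LYP-D3(BJ)/def2-SVP the barrier, counted from the separated molecules, rises by 9.2 kcal/mol; both barriers are in electronic energy in the gas phase.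

That leaves the far end of the path, where C1 carries C8 and O2 sits on B4. I compare the two minima directly.

The step has a reaction energy of -31.6 kcal/mol at B3LYP-D3(BJ)/def2-SVP in the gas phase, in electronic energy, between the minima at the two ends of the path.

The step also has a reaction energy of -31.2 kcal/mol at ωB97M-V/def2-TZVP//B3LYP-D3(BJ)/def2-SVP in the gas phase, in electronic energy, between the minima at the two ends of the path.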